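`C[C:1]#[C:2]C.COc1cccc([S:5][OH:3])c1`

Let us begin with the two partners, and you can read everything in this part straight off the drawing. On the left stands a small alkyne: C1 and C2 share a triple bond, and each of these two carbons carries a methyl group. Beside it stands the sulfur partner. S5 carries a benzene ring, and that ring has a methoxy group meta to S5. S5 is also joined to O3, and O3 carries H3. Here is the reaction as drawn: `C[C:1]#[C:2]C.COc1cccc([S:5][OH:3])c1>>COc1cccc([S@:5](/[C:2](C)=[CH:1]/C)=[O:3])c1`.

As drawn, from left to right, this step is a syn addition of a sulfenic acid to an alkyne over five centres, giving the vinyl sulfoxide.

Now compare the two sides, atom by atom. What happens to H3? It sits on O3 on the left and on C1 on the right. What happens to S5? It has gained C2 as a neighbour, and it keeps both O3 and the ring. So two bonds form, C1-H3 and C2-S5, and one breaks, O3-H3. C1-C2 is drawn triple on the left and double on the right, and O3-S5 goes from single to double. Each of the two alkyne carbons keeps its methyl group, and C1 and C2 stay joined to each other.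

From here on you need numbers, so let us settle the conventions. Unless something else is named, an energy here is an electronic energy at B3LYP-D3(BJ)/def2-SVP in the gas phase and a barrier is counted from the complex of the two partners. By bond order is meant the Wiberg bond order in the IAO basis, by charge the IAO charge.

Keep your eye on H3 and on S5. In the calculation, the point at 24% of the stretch of the path in which the bonds change has an electronic energy at B3LYP-D3(BJ)/def2-SVP in the gas phase of 15.7 kcal/mol above the complex of the two partners, with 1.71 Å for C1-H3 (bond order 0.14), 2.59 Å for C2-S5 (0.14), 1.02 Å for O3-H3 (0.71).

Where does the transition state lie? The transition state comes at 41% of the stretch of the path in which the bonds change.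

And how high does the path stand there? The calculation gives a 20.7 kcal/mol barrier at B3LYP-D3(BJ)/def2-SVP in the gas phase, in electronic energy, above the complex of the two partners. Beside it stands a 24.4 kcal/mol barrier at ωB97M-V/def2-TZVP//B3LYP-D3(BJ)/def2-SVP in the gas phase, in electronic energy, above the complex of the two partners.

How far have the bonds come at that saddle point? The three forming and breaking bonds have made 42% of their change in bond order at the transition state, on average: by that measure (under 40% early, over 60% late) it is central; where it lies on the way, in per cent of the stretch, is another measure.

Now take the two new bonds, C1-H3 and C2-S5. Which of them has come further at the saddle point? At the transition state, C1-H3 and C2-S5 are about equally far along.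

What about the hydrogen, which moves from O3 to C1: do O3-H3 and C1-H3 change together or one after the other? Along the path O3-H3 and C1-H3 change together. Along the path the bonds change in one stage.

Now turn back to H3 and S5 once more, and look at all three bonds. Here the computed path has this to offer: the point at 75% of the stretch of the path in which the bonds change has an electronic energy at B3LYP-D3(BJ)/def2-SVP in the gas phase of 4.7 kcal/mol above the complex of the two partners, with 1.11 Å for C1-H3 (bond order 0.82), 2.11 Å for C2-S5 (0.67), 1.73 Å for O3-H3 (0.10).

From the point at 75% of that stretch the energy has 15.8 kcal/mol yet to fall to the minimum at the product end of the path. For the whole step the calculation arrives at a -11.1 kcal/mol reaction energy at B3LYP-D3(BJ)/def2-SVP in the gas phase, in electronic energy, between the minima at the two ends of the path. Oxidised sulfur needs a larger basis than def2-SVP. On the same geometries the more reliable ωB97M-V/def2-TZVP gives this step a reaction energy of -18.2 kcal/mol.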